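What could the forecaster see, and what not? It had the two drawn structures, the list of bonds that change, and the method to be used. It had no energy, no length, no bond order. The reactant is `C[C@H:6](O)[C:4](=O)/[C:2](O)=[CH:9]/O` and the product is `C[C@H:6](O)[C@@H:9](O)[C:2](O)=[C:4]=O`. Anyone can read the change off these drawings. C6 carries a methyl group and a hydroxyl group. The bond C6-C4 breaks. The bond C6-C9 forms. C4, drawn as a ketone carbon in the reactant, ends as the middle carbon of a ketene. No bond to hydrogen or to oxygen is touched.

How did the reasoning go from there? The forecaster pictured a bridged arrangement in which the migrating carbon would be partly bonded to both of its partners. It reasoned that the hydroxyl group on the migrating carbon should ease the shift by steadying positive character there. It thought that the hydroxyl groups on the double bond would prepare C9 to accept the carbon, and that the carbonyl oxygen would help C4 to let go. The forecaster argued that a neutral, thermal shift of this kind should still cost dearly, since it would pass through three-centre bonding with separated charge. The forecaster judged that the product should lie above the reactant, so it expected a late transition state. On the lengths, it expected both partial bonds to be stretched into the bridged range, and it expected the forming bond to be the shorter of the two.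

What has to be known before anything else? The geometry of the saddle point, where the reacting atoms form a ring of four atoms. Take the new bond to begin with. The optimised structure has C6-C9 measuring 2.28 Å at the transition state, against C6-C9 measuring 1.54 Å at the product end of the path. The blind forecast of 2.05 Å for C6-C9 at the transition state is 0.23 Å shorter than the calculated value.

Next the bond that is given up. It starts as C6-C4 measuring 1.54 Å at the reactant end of the path, and the saddle point shows C6-C4 measuring 2.18 Å at the transition state. For this second distance, the forecast of 2.10 Å for C6-C4 is 0.08 Å shorter than the calculated value and counts as a hit. Set side by side, C6-C4 at the transition state, 2.18 Å, is shorter than C6-C9, 2.28 Å. The forecast that the forming bond would be the shorter of the two does not hold.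

Lengths say where the atoms are; how much bonding is left between them is a separate question, and it needs a definition: by bond order is meant the Wiberg bond order in the IAO basis, by charge the IAO charge, at B3LYP-D3(BJ)/def2-SVP. With that settled, the computed structure carries a bond order of 0.31 for C6-C9 at the transition state and a bond order of 0.36 for C6-C4. The two bonds underneath the migrating carbon have to be asked about as well, and there the calculation finds a bond order of 1.40 for C4-C2 and a bond order of 1.20 for C2-C9. How far along is each of the two main bonds? C6-C9 has covered 33% of the way to its product bond order. C6-C4 has covered 62% of the way to its product bond order. On average the two forming and breaking bonds stand at 47% of their change in bond order. Does the change come in separate phases? Along the path the bonds change in one stage. As to where the saddle point lies on the way, the blind forecast that the transition state would be late does not hold: the saddle point is central.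

Does charge move on the carbons involved? C6 goes from 0.06 e on C6 at the reactant end of the path to -0.03 e on C6 at the transition state. By this measure, the forecaster's expectation of positive character on the migrating carbon does not hold. For C9 the pair is 0.00 e on C9 at the reactant end of the path and 0.16 e on C9 at the transition state. C4 has 0.34 e on C4 at the reactant end of the path and 0.33 e on C4 at the transition state.

Only now does the energy come into question, and a convention must be fixed: energies are given in electronic energy at ωB97M-V/def2-TZVP//B3LYP-D3(BJ)/def2-SVP in the gas phase, unless something else is named, and a barrier is counted from the minimum at the reactant end of the path. Where does the product end lie? The two minima are separated by a reaction energy of 14.0 kcal/mol in electronic energy between the minima at the two ends of the path at ωB97M-V/def2-TZVP//B3LYP-D3(BJ)/def2-SVP in the gas phase. How high is the saddle point, and does the answer depend on the functional? One check yields a barrier in electronic energy above the minimum at the reactant end of the path at B3LYP-D3(BJ)/def2-SVP in the gas phase that comes to 77.9 kcal/mol. A second check yields a barrier in electronic energy above the minimum at the reactant end of the path at M06-2X/def2-TZVP//B3LYP-D3(BJ)/def2-SVP in the gas phase that comes to 81.5 kcal/mol. The value to be judged is a barrier in electronic energy above the minimum at the reactant end of the path at ωB97M-V/def2-TZVP//B3LYP-D3(BJ)/def2-SVP in the gas phase that comes to 80.7 kcal/mol. The blind forecast of 44.0 kcal/mol for the barrier in electronic energy above the minimum at the reactant end of the path at ωB97M-V/def2-TZVP//B3LYP-D3(BJ)/def2-SVP in the gas phase lies 36.7 kcal/mol under the calculated value.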